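`C1CC1[N+:6](=[CH2:2])[O-:1].N#CC[C:5]#[CH:4]>>N#CC[C:5]1=[CH:4][O:1][N:6](C2CC2)[CH2:2]1`

`c1ccc([N+:6](=[CH2:2])[O-:1])cc1.N#CC[C:5]#[CH:4]>>N#CC[C:5]1=[CH:4][O:1][N:6](c2ccccc2)[CH2:2]1`

The two reactions drawn here belong to one class: read from left to right, each is a 1,3-dipolar cycloaddition of a nitrone to an alkyne.

Both reactions share one alkyne partner and one set of reacting atoms. In each nitrone, N6 carries a formal positive charge and O1 a formal negative charge; N6 is double-bonded to the methylene carbon C2 and single-bonded to O1. The alkyne has the triple bond C5-C4: C4 is the terminal carbon with its hydrogen, and C5 bears a methylene group that carries the cyano group. Two bonds form: C2-C5 joins the methylene end of the nitrone to the inner alkyne carbon, and O1-C4 joins the oxygen to the terminal carbon. No bond breaks as drawn. C2-N6 drops to a single bond, and C5-C4 drops to a double bond. The one group that is changed stands on N6: a cyclopropyl group in the cyclopropyl member, a phenyl group in the phenyl member, each bound through one ring carbon. N6 forms no new bond itself; its neighbours C2 and O1 each gain one. Each product is a neutral five-membered ring running through O1, N6, C2, C5 and C4, with the cyanomethyl group on C5 and the changed group on N6.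

No structure is optimised anew for either level: the geometries are those of B3LYP-D3(BJ)/def2-SVP; two barriers that lie 1.0 kcal/mol or less apart count as too close to call; the numbers compared are electronic energies in the gas phase; either member's barrier starts from the separated molecules.

The cyclopropyl member comes to a barrier of 14.6 kcal/mol at B3LYP/def2-SVP, the phenyl member to one of 11.1 kcal/mol: the phenyl member has the lower barrier, by 3.5 kcal/mol.

At B3LYP-D3(BJ)/def2-SVP the calculation gives 7.5 kcal/mol for the cyclopropyl member and 3.8 kcal/mol for the phenyl member, a gap of 3.7 kcal/mol with the phenyl member as the lower.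

Between B3LYP/def2-SVP and B3LYP-D3(BJ)/def2-SVP the two barriers move by -7.1 kcal/mol (the cyclopropyl member) and -7.3 kcal/mol (the phenyl member); the gap between the two, counted as the phenyl member's barrier less the cyclopropyl member's, changes from -3.5 kcal/mol to -3.7 kcal/mol, by 0.2 kcal/mol.

For the 266 pairs counted in this class, which 274 reactions make up, the same change of level moves a barrier by 7.4 kcal/mol in the median and a pair's gap by 0.6 kcal/mol, sizes without sign; eight of ten gaps move by 1.1 kcal/mol or less; of the 181 pairs whose gap is called at B3LYP/def2-SVP, the order at B3LYP-D3(BJ)/def2-SVP is the same in 157, the reverse in 2 and too close to call in 22; the count takes in this pair too.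

When a further pair of the class is taken up, carry the gap over from B3LYP/def2-SVP to B3LYP-D3(BJ)/def2-SVP unchanged and allow 1.1 kcal/mol, which covers eight cases of ten; against a gap's 0.6 kcal/mol, a barrier's own median move is 7.4 kcal/mol: twice as much or more; these numbers leave aside how near either level comes to the truth.

For this pair the gap's move is 0.2 kcal/mol: within the 1.1 kcal/mol that covers eight cases of ten; the pair's order holds: the phenyl member has the lower barrier at B3LYP/def2-SVP and at B3LYP-D3(BJ)/def2-SVP.

How often such an estimate holds was counted on some computed cases of the class; for further cases it may hold less often.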